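`Fc1cccc([C@:2]23O[C@H:4]([CH:9]=[CH:7]2)[C:6](C(F)(F)F)=[C:1]3C(F)(F)F)c1>>Fc1cccc(-[c:2]2o[cH:4][c:6](C(F)(F)F)[c:1]2C(F)(F)F)c1.[CH:7]#[CH:9]`

`Fc1ccccc1[C@:2]12O[C@H:4]([CH:9]=[CH:7]1)[C:6](C(F)(F)F)=[C:1]2C(F)(F)F>>Fc1ccccc1-[c:2]1o[cH:4][c:6](C(F)(F)F)[c:1]1C(F)(F)F.[CH:7]#[CH:9]`

The pair shown is made of two reactions of a single class: from left to right as drawn, a retro-Diels-Alder loss of an alkyne from a 7-oxanorbornadiene to a furan each time.

The single change between the two structures is where the fluorine stands on the aryl ring: the 3-fluorophenyl member carries it two ring positions along from the carbon bonded to C2, the 2-fluorophenyl member on the ring position next to that carbon. On the left-hand side of each reaction stands one bridged bicyclic molecule. Three bridges link C2 and C4: the ring oxygen, the alkene C7-C9, and the alkene C1-C6, which has a trifluoromethyl group on each of its carbons. On the right-hand side stand two molecules, an aryl furan and acetylene. The furan is a five-membered ring with one oxygen. Its ring runs through the oxygen, C2, C1, C6 and C4, and the acetylene is made of C7 and C9. Two bonds break, C2-C7 and C4-C9, and no new pair of atoms is joined. The right-hand side has changed bonds in their place: C2-C1 rises to a double bond, C6-C4 rises to a double bond, C1-C6 drops to a single bond, and C7-C9 rises to a triple bond. The fluorophenyl group sits on C2 on both sides, directly on an atom whose bonds change. In both members the fluorine stands further off, on the aryl ring and bonded to none of the atoms whose bonds change.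

Only the medium changes; the reaction energies stay electronic and at B3LYP-D3(BJ)/def2-SVP; the four numbers rest on the structures optimised in the gas phase; right-hand side less left-hand side, taken between the separate, relaxed molecules of the two sides: that is either member's reaction energy; lower means more negative or less positive, and a lower member is named only where the two differ by more than 1.0 kcal/mol.

The 3-fluorophenyl member has a reaction energy of 12.1 kcal/mol in the gas phase, the 2-fluorophenyl member one of 13.4 kcal/mol: a difference of 1.3 kcal/mol, and the 3-fluorophenyl member lies lower.

In a conductor-like polarizable continuum model of toluene, 11.2 kcal/mol is computed as the reaction energy of the 3-fluorophenyl member, 11.9 kcal/mol as that of the 2-fluorophenyl member; neither is named as the lower, since 0.7 kcal/mol is too close to call.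

The difference, the 2-fluorophenyl member's reaction energy less the 3-fluorophenyl member's, is itself a reaction energy: that of a formal exchange, the 2-fluorophenyl member's reaction run forwards and the 3-fluorophenyl member's run backwards.

As the medium changes, the 3-fluorophenyl member's reaction energy shifts by -0.9 kcal/mol, the 2-fluorophenyl member's by -1.5 kcal/mol; that takes the difference from +1.3 kcal/mol to +0.7 kcal/mol: a change of 0.6 kcal/mol.

For this class the count runs over 202 pairs, which draw on 157 reactions: signs aside, the median is 0.6 kcal/mol for a reaction energy's shift and 0.2 kcal/mol for a difference's change, and 0.4 kcal/mol bounds the change in eight pairs out of ten; of 108 pairs with a lower member in the gas phase, that member is still the lower in the conductor-like model of toluene in 101, the other one in none, and the call is too close in 7; that count includes this pair.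

On a further pair from this class, estimate the difference in the conductor-like model of toluene by the one in the gas phase; eight times out of ten the two lie within 0.4 kcal/mol; of the 108 ranked pairs the ranking survives in 101; one reaction energy alone shifts by 0.6 kcal/mol in the median, at least double the 0.2 kcal/mol of a difference; the accuracy of the continuum model is not what these counts test.

This pair's own difference changes by 0.6 kcal/mol between the two settings, outside the rule's 0.4 kcal/mol; in the gas phase the lower reaction energy belongs to the 3-fluorophenyl member; in the conductor-like model of toluene the call is too close.

How often such an estimate holds was counted on some computed cases of the class; for further cases it may hold less often.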